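One group separates the two reactions: the diene `C/[CH:2]=[CH:6]/[CH:4]=[CH:9]/C#N` carries a cyano group on C9, and the diene `C/[CH:2]=[CH:6]/[CH:4]=[CH:9]/Cl` carries a chloro group on that same carbon. The partner in both is `C[CH:3]=[O:5]`. The varied group therefore stands directly on a reacting atom. C9-O5 forms in the step, C2-C3 forms at the other end of the diene, and a ring of six atoms closes. C6-C4 rises to a double bond, while C2-C6, C4-C9 and C3-O5 each drop to a single bond.

A careful reader has to ask several things here. How high is the barrier in each member? What happens at C9 itself? How do the two new bonds share the change, and where does each step end?

The barrier comes first, and it needs a stated convention: the level is ωB97M-V/def2-TZVP//B3LYP-D3(BJ)/def2-SVP in the gas phase and the energies are given in electronic energy, unless something else is named; a barrier is counted from the separated molecules. Going from the cyano member to the chloro member lowers the barrier in electronic energy above the separated molecules at ωB97M-V/def2-TZVP//B3LYP-D3(BJ)/def2-SVP in the gas phase by 3.8 kcal/mol, from 30.2 kcal/mol to 26.4 kcal/mol.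

A barrier is one number for a whole step; the bonds at each transition state are a separate matter. For these, bond orders are Wiberg bond orders in the IAO basis and charges are IAO charges, at B3LYP-D3(BJ)/def2-SVP. Where on the path does each saddle point sit? The transition state is central in both members.

Does the group leave a mark on the carbon that bears it? The charge on C9 at the transition state of the cyano member, -0.04 e, is more negative than that at the transition state of the chloro member, -0.01 e.

Next come the two forming bonds. Which has come further, C2-C3 or C9-O5? On that question, C2-C3 is further along than C9-O5 at the transition state of the chloro member. How evenly do the bonds change in each member? The calculation places a synchronicity of 0.85 at the transition state of the cyano member beside a synchronicity of 0.80 at the transition state of the chloro member.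

The remaining reacting atoms and the overall progress still need checking, member against member. Here the two members are about the same in the mean share of their change in bond order that the two forming bonds have made, the charge on C2, the charge on C3 and the charge on O5, all at the transition state.

Where does each step end, once the ring has closed? The reaction energy in electronic energy between the separate, relaxed molecules of the two sides at ωB97M-V/def2-TZVP//B3LYP-D3(BJ)/def2-SVP in the gas phase for the cyano member, -19.0 kcal/mol, is higher than that for the chloro member, -27.2 kcal/mol.

One question remains for the sceptic: does the difference between the barriers hang on the method? The barrier in electronic energy above the separated molecules at B3LYP-D3(BJ)/def2-SVP in the gas phase for the cyano member, 25.8 kcal/mol, is higher than that for the chloro member, 21.9 kcal/mol.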